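Two bonds have to break in `F[C:8]1=[C:5](C2CC2)[O:3][C:2](=[O:4])[C:10]1=[O:6]>>[O+:4]#[C-:2].F[C:8]([C:5](C1CC1)=[O:3])=[C:10]=[O:6]`: O3-C2 and C2-C10. C2 leaves with O4 as `[C-]#[O+]`. The remainder, `[O:6]=[C:10]=[C:8](F)[C:5](=[O:3])C1CC1`, keeps O3, C5, C8, C10 and O6 in an open chain. Reading the drawn structures, O3-C5 rises to a double bond, C8-C5 drops to a single bond, C10-C8 rises to a double bond, and C2-O4 rises to a triple bond. The step drawn here, read from left to right, is a loss of carbon monoxide from a furan-2,3-dione to an alpha-oxoketene.

A sceptic wants three things settled before trusting any figure. How high does the saddle point lie? In which kind of energy is that height told? From which starting point is it counted? One saddle point can carry several numbers, all of them correct, so the convention has to be fixed at the outset. Here the level is ωB97M-V/def2-TZVP//B3LYP-D3(BJ)/def2-SVP in the gas phase, energies are told in electronic energy and a barrier is measured from the reactant at its lowest located minimum, save where something else is named. On that convention the calculation arrives at a 29.9 kcal/mol barrier at ωB97M-V/def2-TZVP//B3LYP-D3(BJ)/def2-SVP in the gas phase, in electronic energy, above the reactant at its lowest located minimum.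

What happens to this figure once the bare electronic energy is left behind? With the zero-point term included, the climb comes to a 27.0 kcal/mol barrier at ωB97M-V/def2-TZVP//B3LYP-D3(BJ)/def2-SVP in the gas phase, in electronic energy with zero-point energy, above the reactant at its lowest located minimum. What about enthalpy? Here the calculation has a 27.8 kcal/mol barrier at ωB97M-V/def2-TZVP//B3LYP-D3(BJ)/def2-SVP in the gas phase, in enthalpy, above the reactant at its lowest located minimum. And free energy, in its harmonic form? That treatment yields a 25.5 kcal/mol barrier at ωB97M-V/def2-TZVP//B3LYP-D3(BJ)/def2-SVP in the gas phase, in free energy (harmonic, 1 atm), above the reactant at its lowest located minimum. Does the handling of low modes need checking too? Treated after Grimme, they give a 26.0 kcal/mol barrier at ωB97M-V/def2-TZVP//B3LYP-D3(BJ)/def2-SVP in the gas phase, in free energy (low modes after Grimme, 1 atm), above the reactant at its lowest located minimum.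

One choice remains within free energy. The standard state of a free energy for dissolved species is the reference concentration at which every species is counted. For the harmonic form, that reference gives a 25.5 kcal/mol barrier at ωB97M-V/def2-TZVP//B3LYP-D3(BJ)/def2-SVP in the gas phase, in free energy (harmonic, 1 M), above the reactant at its lowest located minimum. For the Grimme form, it gives a 26.0 kcal/mol barrier at ωB97M-V/def2-TZVP//B3LYP-D3(BJ)/def2-SVP in the gas phase, in free energy (low modes after Grimme, 1 M), above the reactant at its lowest located minimum.

Now the starting point of the count. Only one molecule enters the step. What of the path itself? It starts at a minimum of its own, and the count from there comes to a 29.9 kcal/mol barrier at ωB97M-V/def2-TZVP//B3LYP-D3(BJ)/def2-SVP in the gas phase, in electronic energy, above the minimum at the reactant end of the path.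

Where does the step lead? The path closes with a 24.8 kcal/mol reaction energy at B3LYP-D3(BJ)/def2-SVP in the gas phase, in electronic energy, between the minima at the two ends of the path. It also carries an 18.7 kcal/mol reaction energy at ωB97M-V/def2-TZVP//B3LYP-D3(BJ)/def2-SVP in the gas phase, in electronic energy, between the minima at the two ends of the path.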